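The groups at the reacting atoms can be read from the reaction as drawn: `[CH3:4][OH:8].CC(C)(c1ccco1)[CH:6]=[O:2]>>[CH2:4]=[O:8].CC(C)(c1ccco1)[CH2:6][OH:2]`. The step drawn here, read from left to right, is an uncatalysed transfer of two hydrogens from an alcohol to a carbonyl group. The alcohol is methanol, `[CH3:4][OH:8]`: C4 carries three hydrogens, H4 among them, and a single bond to O8, which carries H8. Beyond O8, C4 bears hydrogen alone, and no carbon substituent stands on either of its reacting atoms. The carbonyl partner, `CC(C)([CH:6]=[O:2])c1ccco1`, is an aldehyde. Its carbon C6 carries one hydrogen, a double bond to O2 and a single bond to a quaternary carbon. That neighbouring carbon holds two methyl groups and a furan ring. The furan is a ring of five atoms, four carbons and one oxygen, with two double bonds as drawn, and it is joined to the quaternary carbon through the ring carbon beside the ring oxygen. The ring thus stands two bonds away from C6. Neither the ring nor the methyl groups take part in the bonds that change, and the carbon skeleton of the aldehyde is the same on both sides of the arrow. Two bonds break, H4-C4 and O8-H8, and two bonds form, H4-C6 and H8-O2: H4 passes from C4 to C6, and H8 passes from O8 to O2. In the same step C4-O8 rises to a double bond and C6-O2 drops to a single bond. The products are formaldehyde, `[CH2:4]=[O:8]`, with two hydrogens on C4, and the primary alcohol `CC(C)([CH2:6][OH:2])c1ccco1`, with two hydrogens on C6 and a hydroxyl group at O2. Geometries from B3LYP-D3(BJ)/def2-SVP; on them electronic energies in the gas phase, barriers from the separated molecules. The barrier of this step: 20.3 kcal/mol at B3LYP-D3(BJ)/def2-SVP; 29.0 kcal/mol at ωB97M-V/def2-TZVP; the move, +8.7 kcal/mol. For that change the class's median is +9.1 kcal/mol over 75 steps computed alike; eight of ten lie between +8.6 kcal/mol and +9.8 kcal/mol; this step lies inside that span. Add the class's median to a barrier at B3LYP-D3(BJ)/def2-SVP: in eight of ten or more of these steps the sum lay within 0.7 kcal/mol of the barrier at ωB97M-V/def2-TZVP; on a next step of the class allow for as much. On this step itself 20.3 kcal/mol with the median added gives 29.4 kcal/mol, 0.4 kcal/mol from the 29.0 kcal/mol at ωB97M-V/def2-TZVP: within that allowance; taken as it is, the barrier at B3LYP-D3(BJ)/def2-SVP misses that at ωB97M-V/def2-TZVP by 8.7 kcal/mol; this step is itself among the 75 steps counted.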